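Which groups sit on the reacting atoms? In `C[C:4]#[N+:8][O-:3]` a methyl group stands on C4, N8 carries the formal positive charge, and O3 carries the negative one. In `CC(=O)/[CH:5]=[CH:6]/Cl` the acetyl group stands on C5 and the chlorine on C6, on opposite sides of the double bond.

What has to happen? C4-C6 forms and O3-C5 forms, and the product `CC(=O)[C@H:5]1[O:3][N:8]=[C:4](C)[C@@H:6]1Cl` is a ring of five atoms. At the saddle point the reacting atoms form a ring of five atoms as well, with the enone s-cis.

How high would the climb be, judged from the structures alone? The forecaster reasoned that the acetyl group withdraws electron density and makes the enone a good partner for the carbon end of the dipole. It reasoned that here the dipole carbon meets the chlorine-bearing carbon remote from the carbonyl group, and it thought this the electronically poorer pairing. The barrier was therefore expected somewhat above that of a plain alkene. The s-cis shape was expected to cost next to nothing.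

How much energy would be set free? The forecaster reasoned that two pi bonds are traded for two sigma bonds, so that the step should run strongly toward the product. It expected the release to be tempered, because the acetyl group would give up its conjugation with the former alkene.

A convention comes before any energy: the level is ωB97M-V/def2-TZVP//B3LYP-D3(BJ)/def2-SVP in the gas phase and the energies are given in electronic energy, unless something else is named; a barrier is counted from the separated molecules.

For the saddle point the calculation gives a barrier of 10.9 kcal/mol in electronic energy above the separated molecules at ωB97M-V/def2-TZVP//B3LYP-D3(BJ)/def2-SVP in the gas phase. On the height of the climb, the blind forecast of 14.5 kcal/mol for the barrier in electronic energy above the separated molecules at ωB97M-V/def2-TZVP//B3LYP-D3(BJ)/def2-SVP in the gas phase lies 3.6 kcal/mol over the calculated value. The product side comes out with a -47.6 kcal/mol reaction energy in electronic energy between the separate, relaxed molecules of the two sides at ωB97M-V/def2-TZVP//B3LYP-D3(BJ)/def2-SVP in the gas phase. The blind forecast of -40.0 kcal/mol for the reaction energy in electronic energy between the separate, relaxed molecules of the two sides at ωB97M-V/def2-TZVP//B3LYP-D3(BJ)/def2-SVP in the gas phase lies 7.6 kcal/mol over the calculated value.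

What does the same saddle point look like in other kinds of energy? With the vibrational ground level counted in, going from electronic energy to electronic energy with zero-point energy at B3LYP-D3(BJ)/def2-SVP in the gas phase moves the barrier, counted from the separated molecules, by 0.9 kcal/mol, which counts as about the same. One step on, going from electronic energy to enthalpy at B3LYP-D3(BJ)/def2-SVP in the gas phase moves the barrier, counted from the separated molecules, by 0.3 kcal/mol, which counts as about the same.

What does the free energy do? Here going from electronic energy to free energy (harmonic, 1 atm) at B3LYP-D3(BJ)/def2-SVP in the gas phase raises the barrier, counted from the separated molecules, by 12.8 kcal/mol. The result is a barrier of 23.7 kcal/mol in free energy (harmonic, 1 atm) above the separated molecules at ωB97M-V/def2-TZVP//B3LYP-D3(BJ)/def2-SVP in the gas phase.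

What if the low modes are treated otherwise? The optimised structures then yield a barrier of 24.2 kcal/mol in free energy (low modes after Grimme, 1 atm) above the separated molecules at ωB97M-V/def2-TZVP//B3LYP-D3(BJ)/def2-SVP in the gas phase.

One choice remains. The standard state of a free energy for dissolved species is a fixed concentration of one mole per litre for every species, in place of a fixed gas pressure. Quoted for that state, the same saddle point has a barrier of 22.3 kcal/mol in free energy (low modes after Grimme, 1 M) above the separated molecules at ωB97M-V/def2-TZVP//B3LYP-D3(BJ)/def2-SVP in the gas phase.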